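I start with the drawing: `O=C(NO)[C@H]([C@@H](Cc1cccc(O)c1)C(=O)N[C@H]1c2ccccc2C[C@H]1O)[CH2:5][CH:6]1[CH2:2][CH2:9][N:7]([C:1](=O)[CH3:3])[CH2:4][CH2:8]1`. I walk in from the hydroxamic acid end. Its carbonyl carbon sits on a methine carbon. That carbon carries a second methine, which holds a benzyl group with a hydroxyl at the meta position of its benzene ring. The second methine also holds an amide, whose nitrogen sits on an indane ring bearing its own hydroxyl. The first methine carries C5, a methylene. C5 leads to C6 of a piperidine ring. From C6 the ring runs through C2, C9, N7, C4 and C8 and back to C6. N7 carries an acetyl group, with C1 as its carbonyl carbon and C3 as its methyl.

The step is a piperidine ring moving out of its chair. The atoms in motion are C4-C8-C6-C2-C9-N7. The long chain hangs from C6 and the acetyl group hangs from N7. The source of both energies and geometries is OrbMol v2 (a neural network potential). Where does C5 stand on C6 at the start? Must that chair be the lower of the ring's pair? What shape waits at the far end of the step? What happens around N7 along the way? Does the acetyl group stay in line with the ring nitrogen at the transition state? How much does the step cost?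

I take the shapes first. The ring sets out as a chair and ends as a twist-boat. C5 on C6 is axial in the starting chair. A chair with an axial group need not be the lower of the ring's two chairs. The total of the bond angles around N7 moves from about 360° through 360° at the transition state to about 355°. At the saddle point the twist about C1-N7 (zero when flat) comes to about 0°.

I turn to the energies now. The potential approximates ωB97M-V in def2-TZVPD. I keep that in mind as I read on. The measure is gas-phase electronic energy, from the first minimum, save where noted. The step costs a barrier of 4.6 kcal/mol in electronic energy, and I pair it with 5.2 kcal/mol as the free energy of activation at 298 K (Grimme's treatment of low modes). One starting conformer stands behind the barrier. The end lies at 0.8 kcal/mol in electronic energy against the start, which counts as level. In free energy at 298 K, end minus start is 1.8 kcal/mol. The inverted chair lies beyond this step and was left out.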